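Which groups sit on and next to the reacting atoms? The step as drawn is `Cl[C:2]1=[C:8](c2ncco2)[O:6][C:4](=[O:9])[C:1]1=[O:3]>>[O+:9]#[C-:4].Cl[C:2]([C:8](c1ncco1)=[O:6])=[C:1]=[O:3]`. C8 carries the oxazole ring, bonded through the oxazole carbon that stands between its nitrogen and its oxygen. C2, doubly bonded to C8, carries the chlorine atom. C1 carries the carbonyl oxygen O3 and C4 carries the carbonyl oxygen O9, so two carbonyl groups are neighbours, joined by C4-C1. O6 links C4 to C8, and C4 is therefore an ester carbon.

What kind of skeleton is this? Five atoms close the ring: C1, C2, C8, O6 and C4. The reactant is one five-membered ring with the oxazole ring attached to it as a substituent.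

Which atoms leave? The product side shows C4 and O9 as carbon monoxide, drawn with a triple bond, a positive charge on oxygen and a negative charge on carbon. C4 has to give up both of its ring bonds to get there, so O6-C4 and C4-C1 break in the same step. Two bonds break, and one molecule gives two.

What remains of the ring? An open chain remains, with O3, C1, C2, C8 and O6 in a row. O6 is bonded to C8 alone, and O6-C8 rises to a double bond, so C8 is a ketone carbon that still bears the oxazole ring. C2-C8 drops to a single bond. C1-C2 rises to a double bond, so C1 stands between C2 and O3 with a double bond on each side. This is the ketene unit, and the chlorine atom stays on C2.

How high is the saddle point between this ring and the two fragments?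

Energies are electronic, at B3LYP-D3(BJ)/def2-SVP; the barrier is counted from the minimum at the reactant end of the path; each number in a solvent rests on single points at the gas-phase geometries and is set against the gas phase; 0.5 kcal/mol or less counts as about the same. The calculation finds a barrier of 33.5 kcal/mol in the gas phase. In acetonitrile the conductor-like model raises the barrier by 2.8 kcal/mol and SMD raises it by 4.3 kcal/mol. In toluene the conductor-like model raises the barrier by 1.5 kcal/mol and SMD raises it by 2.6 kcal/mol. Of the two solvents in the conductor-like model, acetonitrile gives the higher barrier, by 1.3 kcal/mol.

Charges are IAO charges. The labelled atoms are the ring atoms C1, C2, C4, C8 and O6 and the carbonyl oxygens O3 and O9; at them O6-C4 and C4-C1 break, O6-C8 and C1-C2 rise to double bonds, C4-O9 rises to a triple bond and C2-C8 drops to a single bond. At the transition state the labelled atoms bear about as much charge, signs aside, as at the reactant end of the path. Take 100 steps computed alike whose labelled atoms bear about as much charge, signs aside, at the transition state: acetonitrile in the conductor-like model lowers the barrier in 47 of them, leaves it about the same in 35 and raises it in 18; this step is among the 18 with the higher barrier; in SMD acetonitrile raises this step's barrier.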